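Look with me at the reactant `C=[C:5](C)[N+:6](=C)/C([O-])=[N:1]/O` and read what sits where. C5 is the inner carbon of an isopropenyl group: it carries a methyl group, a double bond to a methylene end, and a single bond to N6. N6 bears the formal positive charge and is doubly bonded to a methylene group of its own. Its third bond goes to a central carbon that holds an oxygen with the formal negative charge and a double bond to N1. And what does N1 carry? A hydroxyl group.

Now look at the product `C=[C:5](C)[N:1](O)C(=O)[N:6]=C`. The isopropenyl group stands on N1, which keeps its hydroxyl group. The central carbon has become a carbonyl carbon, and N6 is neutral, still doubly bonded to its methylene group. So what has to happen? N1-C5 forms and C5-N6 breaks, the double bond between the central carbon and N1 drops to a single bond as the carbonyl forms, and the formal charges of the drawn reactant are gone. The whole reaction is `C=[C:5](C)[N+:6](=C)/C([O-])=[N:1]/O>>C=[C:5](C)[N:1](O)C(=O)[N:6]=C`.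

Which atoms take part at the saddle point? C5, N6, the central carbon and N1, and there the reacting atoms form a ring of four atoms.

How high is the climb for moving a carbon from one nitrogen to the other? Before any energy you need the convention: the level is B3LYP-D3(BJ)/def2-SVP in the gas phase and the energies are given in electronic energy, unless something else is named; a barrier is counted from the minimum at the reactant end of the path. For the geometry's own level the calculation gives a barrier of 40.0 kcal/mol in electronic energy above the minimum at the reactant end of the path at B3LYP-D3(BJ)/def2-SVP in the gas phase. The same calculation gives a reaction energy of -22.6 kcal/mol in electronic energy between the minima at the two ends of the path at B3LYP-D3(BJ)/def2-SVP in the gas phase.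

A barrier always belongs to a level. How does the number move when the level changes, while the saddle point and both minima stay as optimised? Take the nearest name next. Here the calculation gives a barrier of 39.7 kcal/mol in electronic energy above the minimum at the reactant end of the path at B3LYP/def2-SVP//B3LYP-D3(BJ)/def2-SVP in the gas phase. As for the shift, set against B3LYP-D3(BJ)/def2-SVP, B3LYP/def2-SVP//B3LYP-D3(BJ)/def2-SVP moves the barrier, counted from the minimum at the reactant end of the path, by 0.3 kcal/mol, which counts as about the same, both in electronic energy in the gas phase. Between the two ends of the path it gives a reaction energy of -23.2 kcal/mol in electronic energy between the minima at the two ends of the path at B3LYP/def2-SVP//B3LYP-D3(BJ)/def2-SVP in the gas phase.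

Then comes the remaining level. For the step as a whole the calculation gives a reaction energy of -22.4 kcal/mol in electronic energy between the minima at the two ends of the path at M06-2X/def2-TZVP//B3LYP-D3(BJ)/def2-SVP in the gas phase. For the climb it gives a barrier of 43.2 kcal/mol in electronic energy above the minimum at the reactant end of the path at M06-2X/def2-TZVP//B3LYP-D3(BJ)/def2-SVP in the gas phase. And the shift? In the calculation, set against B3LYP-D3(BJ)/def2-SVP, M06-2X/def2-TZVP//B3LYP-D3(BJ)/def2-SVP raises the barrier, counted from the minimum at the reactant end of the path, by 3.2 kcal/mol, both in electronic energy in the gas phase.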